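In `C[N:3](C)C` the nitrogen N3 carries three methyl groups. In `COC(=O)[CH2:5][Br:7]` the methylene carbon C5 carries the bromine Br7 on one side and the ester group on the other. The step as drawn is `C[N:3](C)C.COC(=O)[CH2:5][Br:7]>>COC(=O)[CH2:5][N+:3](C)(C)C.[Br-:7]`. The step drawn here, read from left to right, is a Menshutkin reaction (an amine with an alkyl halide). N3-C5 forms and C5-Br7 breaks, and the right-hand side of the drawing has a positive charge on N3 and a negative charge on Br7.

The forecaster reasoned that the lone pair on N3 would be a modest nucleophile. It reasoned that the ester carbonyl should delocalize charge developing at C5, and it expected that help to pull the barrier below that of a plain alkyl bromide. The forecaster judged the height of the barrier from these two considerations. The forecaster reasoned that a carbon stabilized by the carbonyl would be looser, and it expected the bond to bromine to lengthen before the bond to nitrogen was well formed. The forecaster argued that separating charge from two neutral partners would be the difficult part of the step. It concluded that the two bond changes should be coupled, with the bond to bromine leading slightly. It judged that the transition state would be central. A single transition state should then stand on the path, with no intermediate, so that the reaction would run in one stage.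

With the structures read, the energies come in. What follows is electronic energy at B3LYP-D3(BJ)/ma-def2-SVP (with p functions on hydrogen) in a conductor-like polarizable continuum model of acetonitrile wherever nothing else is named, with each barrier counted from the complex of the two partners; the geometries were optimised in that medium too. The bond orders are of Wiberg's kind, in the IAO basis. The bonds to follow along the path are N3-C5 and C5-Br7. 24% into the stretch of the path in which the bonds change, the electronic energy at B3LYP-D3(BJ)/ma-def2-SVP (with p functions on hydrogen) in a conductor-like polarizable continuum model of acetonitrile stands at 5.8 kcal/mol above the complex of the two partners; N3-C5 is 2.40 Å long (bond order 0.17), C5-Br7 is 2.25 Å long (0.69).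

Where does the transition state lie? The transition state lies at 38% of the stretch of the path in which the bonds change. The blind forecast that the transition state would be central does not hold: judged by how far the bond changes have come at the transition state, 37% on average (under 40% early, over 60% late), the transition state is early; the per cent of the stretch says where it lies on the way, which is another measure.

How high is the barrier? The calculation gives a barrier in electronic energy above the complex of the two partners at ωB97M-V/def2-TZVP//B3LYP-D3(BJ)/ma-def2-SVP (with p functions on hydrogen) in a conductor-like polarizable continuum model of acetonitrile that comes to 12.8 kcal/mol. The path's own geometries carry a barrier in electronic energy above the complex of the two partners at B3LYP-D3(BJ)/ma-def2-SVP (with p functions on hydrogen) in a conductor-like polarizable continuum model of acetonitrile that comes to 7.0 kcal/mol. The blind forecast of 15.0 kcal/mol for the barrier in electronic energy above the complex of the two partners at B3LYP-D3(BJ)/ma-def2-SVP (with p functions on hydrogen) in a conductor-like polarizable continuum model of acetonitrile came out 8.0 kcal/mol too high.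

As to the sequence of the two bond changes, the blind forecast that C5-Br7 would change before N3-C5 along the path has the numbers leaning in its favour: the bond orders put C5-Br7 ahead, though the lead is not wide enough on every measure for a firm call. On the shape of the profile: the forecast that the path would run in one stage holds: the path runs in one stage.

Past the transition state the atoms to watch are again N3, C5 and Br7: 98% into the stretch of the path in which the bonds change, the electronic energy at B3LYP-D3(BJ)/ma-def2-SVP (with p functions on hydrogen) in a conductor-like polarizable continuum model of acetonitrile stands at 16.4 kcal/mol below the complex of the two partners; N3-C5 is 1.61 Å long (bond order 0.86), C5-Br7 is 2.91 Å long (0.05). At 98% of that stretch the path is not yet at its end: the energy there lies 9.8 kcal/mol above the minimum at the product end of the path. The step as a whole comes out with a -26.2 kcal/mol reaction energy in electronic energy between the minima at the two ends of the path at B3LYP-D3(BJ)/ma-def2-SVP (with p functions on hydrogen) in a conductor-like polarizable continuum model of acetonitrile.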